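`C[CH:4]=[N+:7]=[N-:5].C1COC([C:8]#[CH:2])O1`

C4, the diazo carbon, is where these four reactions differ. In `C[CH:4]=[N+:7]=[N-:5]` C4 carries a methyl group and one hydrogen, and its neighbour N7 links on to the end nitrogen N5. The other partner, `[CH:2]#[C:8]C1OCCO1`, is a terminal alkyne: C2 carries one hydrogen, and C8 carries a ring carbon with two oxygens on it. That alkyne stays the same in all four members. The change sits directly on C4, an atom that takes a new bond. `CC[CH:4]=[N+:7]=[N-:5]` has an ethyl group there, `COC(=O)[CH:4]=[N+:7]=[N-:5]` a methoxycarbonyl group, and `CC(=O)[CH:4]=[N+:7]=[N-:5]` an acetyl group. As drawn, the set falls into two pairs: methyl and ethyl put a saturated carbon on C4, while methoxycarbonyl and acetyl put a carbonyl carbon on it.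

The methyl member shows the reaction as drawn: `C[CH:4]=[N+:7]=[N-:5].C1COC([C:8]#[CH:2])O1>>C[C@H:4]1[N:7]=[N:5][C:8](C2OCCO2)=[CH:2]1`. Two bonds form, C4-C2 and N5-C8, and the reacting atoms form a ring of five atoms at the transition state. In the product, C4 carries its group and a hydrogen on the new ring, C4-N7 has dropped to a single bond, N7 and N5 are doubly bonded to each other, and C2-C8 is a double bond.

What would one expect from the structures alone? The forecaster reasoned that the filled orbital of the diazo partner would push electrons into the empty orbital of the alkyne. The forecaster expected that alkyl groups on C4 would raise that filled orbital, and that the ethyl and methyl members would have the lowest barriers. It thought that ethyl would sit slightly below methyl because ethyl should be the marginally better donor. The forecaster argued that carbonyl groups on C4 would draw electron density from that carbon and lower the filled orbital, and that both carbonyl members would have barriers above the alkyl pair. It judged that the acetyl group would be the stronger acceptor, since the second oxygen of the methoxycarbonyl group should blunt the pull of its own carbonyl. The forecaster expected that the acetyl member would have the highest barrier, with the methoxycarbonyl member between it and the alkyl pair.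

Now to the calculation. The level is ωB97M-V/def2-TZVP//B3LYP-D3(BJ)/def2-SVP in the gas phase, the energies are given in electronic energy and a barrier is counted from the complex of the two partners, unless something else is named. The blind forecast that the barriers would rise in the order the ethyl member, the methyl member, the methoxycarbonyl member and the acetyl member holds as far as the calculation tells them apart: in rising order of the barrier in electronic energy above the complex of the two partners at ωB97M-V/def2-TZVP//B3LYP-D3(BJ)/def2-SVP in the gas phase: the ethyl member, 16.3 kcal/mol, and the methyl member, 16.5 kcal/mol, about the same; the acetyl member, 21.8 kcal/mol, and the methoxycarbonyl member, 22.6 kcal/mol, about the same. Across the members the calculation returns a range of 6.3 kcal/mol between the lowest and the highest value of the barrier in electronic energy above the complex of the two partners at ωB97M-V/def2-TZVP//B3LYP-D3(BJ)/def2-SVP in the gas phase in the series. Beside it stands a range of 6.3 kcal/mol between the lowest and the highest value of the barrier in electronic energy above the complex of the two partners at B3LYP-D3(BJ)/def2-SVP in the gas phase in the series.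

A chemist choosing a diazo partner wants to know what else changes from member to member. Now the reaction energies. In rising order of the reaction energy in electronic energy between the minima at the two ends of the path at ωB97M-V/def2-TZVP//B3LYP-D3(BJ)/def2-SVP in the gas phase: the ethyl member, -57.4 kcal/mol, and the methyl member, -57.4 kcal/mol, about the same; the acetyl member, -46.2 kcal/mol, and the methoxycarbonyl member, -45.5 kcal/mol, about the same. Does the reaction energy go along with the barrier here? Among the four members, in every pair that differs in both, the lower barrier in electronic energy above the complex of the two partners at ωB97M-V/def2-TZVP//B3LYP-D3(BJ)/def2-SVP in the gas phase goes with the lower reaction energy between the minima at the two ends of the path.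

Now the two new bonds at the transition state. The distance to look at is N5-C8. In rising order of the length of N5-C8 at the transition state: the acetyl member, 2.25 Å, and the methoxycarbonyl member, 2.27 Å, about the same; the ethyl member, 2.38 Å, and the methyl member, 2.38 Å, about the same. Does that distance go along with the barrier? Among the four members, in every pair that differs in both, the lower barrier in electronic energy above the complex of the two partners at ωB97M-V/def2-TZVP//B3LYP-D3(BJ)/def2-SVP in the gas phase goes with the longer N5-C8 distance at the transition state.

The other new bond comes next. The optimised structures have C4-C2 at 2.24 Å at the transition state of the methyl member and C4-C2 at 2.24 Å at the transition state of the ethyl member. They also have C4-C2 at 2.21 Å at the transition state of the methoxycarbonyl member and C4-C2 at 2.20 Å at the transition state of the acetyl member.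

Distances are one measure, and bond orders are another. By bond order is meant the Wiberg bond order in the IAO basis, at B3LYP-D3(BJ)/def2-SVP. For how far the two new bonds have come, take the methyl member from one pair and the acetyl member from the other. On average the two forming bonds stand at 25% of their change in bond order at the transition state of the methyl member, and on average the two forming bonds stand at 28% of their change in bond order at the transition state of the acetyl member.

How evenly do the two bonds come along in the four members? In rising order of the synchronicity at the transition state: the ethyl member, 0.82, and the methyl member, 0.82, about the same; the acetyl member, 0.89, and the methoxycarbonyl member, 0.89, about the same. And where do the transition states stand on the path? The transition state is early in all four members.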